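The bonds to be broken in `CC[C:7]1=[CH:11][C@:5]2(C)[N:6]=[N:9][C@H:1]1[N:8]=[N:10]2>>CC[c:7]1[cH:1][n:9][n:6][c:5](C)[cH:11]1.[N:8]#[N:10]` are C5-N10 and N8-C1, and no pair of atoms needs a new bond. The step drawn here, read from left to right, is a retro-Diels-Alder loss of dinitrogen from the bicyclic adduct of an azine and an alkyne. The reactant has C1 and C5 as its bridgeheads, and three bridges of two atoms each join them: N8 and N10, N6 and N9, and C7 and C11. Each bridge holds a double bond, and each of the three rings of the reactant has six members. C1 carries a hydrogen beside its bonds to C7, N8 and N9; C5 carries a methyl group beside its bonds to C11, N6 and N10. The alkene carbon C7, joined to C1, bears an ethyl group, and C11, joined to C5, bears a hydrogen. Two molecules stand on the product side. One is dinitrogen, made of N8 and N10, in which N10-N8 rises to a triple bond. The other is a pyridazine, whose single six-membered ring runs through C1, N9, N6, C5, C11 and C7. C5-N6, C5-C11, C1-N9 and C1-C7, drawn single in the reactant, gain double-bond character in this ring. N9-N6 and C11-C7, drawn double in the reactant, lose double-bond character in it. Only the level of the energy changes: the geometries are those of B3LYP-D3(BJ)/def2-SVP; a reaction energy is the difference between the separate, relaxed molecules of the two sides; electronic energies in the gas phase are used throughout. For this step the calculation gives a reaction energy of -58.9 kcal/mol at B3LYP-D3(BJ)/def2-SVP and of -63.2 kcal/mol at B3LYP-D3(BJ)/def2-TZVP, a shift of -4.3 kcal/mol. Among the 44 steps counted for this class, the shift has a median of -4.2 kcal/mol, eight of ten from -4.5 kcal/mol to -4.0 kcal/mol; among those counted, this step lies inside that span. Given a further step of the class, take 4.2 kcal/mol off its reaction energy at B3LYP-D3(BJ)/def2-SVP to estimate the one at B3LYP-D3(BJ)/def2-TZVP, with a margin of 0.3 kcal/mol (how far the span above reaches from its median); the margin tells how well the one level can stand in for the other in this class, not how accurate either is. On this step: -58.9 kcal/mol less 4.2 kcal/mol gives -63.1 kcal/mol; at B3LYP-D3(BJ)/def2-TZVP the calculation gives -63.2 kcal/mol; the difference, 0.1 kcal/mol, is inside the margin.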